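The part that moves is a single bond between two aromatic rings, and today you watch it in two molecules. Here is compound P: `[c:7]1(-[c:1]2[cH:8]cnc3n([C@H](CC)C4CC4)c(c([n:2][c:3]23)C)=O)[c:5](cc(c[cH:6]1)Cl)Cl`. Its axis, C1-C7, joins a pair of fused six-membered rings, both holding nitrogen, to a benzene ring with two chlorines. Here is compound Q: `[cH:11]1[c:13]([c:9](c2[C@H](CC(C)(C)Nc2c1C)C)Cl)-[c:16]1[c:12]2[cH:15]cccc2[nH][cH:10]1`. Its axis, C16-C13, joins the five-membered ring of an indole to a benzene ring that carries a chlorine and a methyl group and is fused to a saturated ring holding nitrogen. Each shows a biaryl-type turn through the plane. Look at the axis and you find the same outline twice: a chlorine-bearing benzene ring on one side, a fused ring system on the other. The difference sits in ring size, for the fused side meets the axis through a six-membered ring in compound P and through a five-membered ring in compound Q.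

Where do the numbers come from? The source of structures and energies is OrbMol v2 (a neural network potential).

Begin with compound P. Which atoms flank the bond? Of the four atoms beside the axis of compound P, C3 belongs to a fused ring, C8 bears a hydrogen, C5 bears a chlorine and C6 bears a hydrogen. Who meets whom on the way over? In the flat form of compound P C3 lines up with C6, and C8 with C5. And how far does the turn run? The twist of one ring against the other of compound P moves from about 65° through 0° at the saddle to about 65°. At the saddle point, where C3 of compound P meets C6, N2···H6 is down to 1.96 Å. Now for the climb. Barriers start from the starting form, as gas-phase electronic energy. You reach a saddle point 13.8 kcal/mol above the start for compound P. Each barrier comes from one starting conformer only. The end of compound P lies at 0.0 kcal/mol against the start, which counts as level.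

Now walk through compound Q in the same order. Who sits beside the bond this time? Next to the axis of compound Q, C10 bears a hydrogen, C12 belongs to a fused ring, C11 bears a hydrogen and C9 bears a chlorine. Who faces whom on this passage? At the saddle point C12 of compound Q faces C11 and C10 faces C9. How far do the rings swing? The angle between the two ring planes of compound Q reads 0° in the transition state, against about 50° in the first minimum and about 50° in the second minimum. At the transition state, where C12 of compound Q meets C11, H15···H11 is down to 1.72 Å. The path here crests at a saddle point 6.5 kcal/mol above the start for compound Q. The end minus the start of compound Q comes to 0.0 kcal/mol, and the two count as level.

What stands behind these energies? The potential was fitted to ωB97M-V with def2-TZVPD. Which of the two climbs is the taller? Compound P has the higher barrier, 7.3 kcal/mol above that of compound Q. Read that gap with care, and take in the whole drawing: compound P carries an ethyl and a cyclopropyl group on one carbon attached to a ring nitrogen, and compound Q has a saturated ring with three methyl groups. The molecules differ in more than the groups next to the axis. Look finally at the path you have followed across the top. One transition state was found for each molecule, and others may exist.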